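How far does the barrier of this step depend on the kind of calculation behind it? Begin with what the drawing gives you, and look at what sits on the reacting atoms in `CO[CH:8]=[C:1]=O.CC(F)=[C:6]=[O:9]>>CO[C@H:8]1[C:1](=O)[O:9]/[C:6]1=C(\C)F`. The step drawn here, read from left to right, is a [2+2] cycloaddition of two ketenes to a 4-alkylidene beta-lactone (the diketene type).

Take the left-hand molecule, `CO[CH:8]=[C:1]=O`. Its two ketene carbons are C8 and C1. C8 is the end carbon: it carries a methoxy group, attached through the oxygen, and one hydrogen, and a double bond joins it to C1. C1 is the central carbon of this ketene, and its other double bond goes to the ketene oxygen. The right-hand molecule, `CC(F)=[C:6]=[O:9]`, is a ketene too. Here the labelled pair is C6 and O9, the central carbon and its oxygen, joined by a double bond. The end carbon of this ketene carries a fluorine and a methyl group, and it has no label, because its double bond to C6 is still there in the product.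

Now pair the atoms. C8 of the methoxy ketene meets C6 of the fluoro ketene, and a new carbon-carbon bond, C8-C6, forms. C1 meets O9, and a new carbon-oxygen bond, C1-O9, forms. Two bonds form, then, and none breaks. C8-C1 drops to a single bond, and C6-O9 drops to a single bond.

The product, `CO[C@H:8]1[C:1](=O)[O:9]/[C:6]1=C(\C)F`, has a new four-membered ring made of C8, C1, O9 and C6. C8 is now a stereocentre carrying the methoxy group and its hydrogen, C1 is a ring carbonyl carbon, O9 is the ring oxygen, and C6 bears the exocyclic double bond to the carbon with the fluorine and the methyl group.

Counted from the separated molecules: electronic energies, gas phase, geometries from B3LYP-D3(BJ)/def2-SVP throughout. This step's barrier is 8.5 kcal/mol at B3LYP/def2-SVP and 3.1 kcal/mol at B3LYP-D3(BJ)/def2-SVP: it moves by -5.4 kcal/mol. In its class, 266 steps computed alike, the same change comes to -6.1 kcal/mol in the median and to between -7.6 kcal/mol and -4.8 kcal/mol in eight of ten: this step lies inside that span. What to allow for on a next step of this class computed alike: 1.5 kcal/mol around the barrier at B3LYP/def2-SVP with the class's median added, as in eight of ten or more of these steps. For this step the sum is 2.4 kcal/mol and the barrier at B3LYP-D3(BJ)/def2-SVP 3.1 kcal/mol: 0.7 kcal/mol apart, within the allowance.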